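In the reactant of `CS[C:2](=[S:7])[O:1][c:9]1ccc(C(F)F)cc1>>CS[C:2]([S:7][c:9]1ccc(C(F)F)cc1)=[O:1]`, the central carbon C2 bears a methylthio group, a double bond to S7 and a single bond to O1, and O1 links C2 to C9, a carbon of a benzene ring. As drawn, from left to right, this step is a 1,3 shift of an aryl group from oxygen to sulfur in O-aryl thiono compounds. The ring has six carbons and carries a difluoromethyl group para to C9. S7 lies three bonds from C9 along the chain through O1 and C2. The C9-O1 bond breaks, and C9 takes a new bond to S7 in its place. O1-C2 rises to a double bond, and C2-S7 drops to a single bond. In the product `CS[C:2](=[O:1])[S:7][c:9]1ccc(C(F)F)cc1`, O1 is a carbonyl oxygen with C2 as its one neighbour, and S7 is a divalent sulfur between C2 and C9. Barriers from the reactant at its lowest located minimum, in electronic energy, in the gas phase, on geometries optimised at B3LYP-D3(BJ)/def2-SVP. This step's barrier reads 39.4 kcal/mol at B3LYP-D3(BJ)/def2-SVP and 36.9 kcal/mol at B3LYP-D3(BJ)/def2-TZVP, a move by -2.5 kcal/mol. The moves of 253 steps computed alike in its class have the median -2.3 kcal/mol; eight of ten moves range from -2.5 kcal/mol to -1.9 kcal/mol: this step lies at the lower edge of that span. Take the barrier at B3LYP-D3(BJ)/def2-SVP of a next step computed alike and add the median of its class; the barrier at B3LYP-D3(BJ)/def2-TZVP should lie within 0.4 kcal/mol of that: it held in eight of ten or more of these steps. With no median added, this step's two barriers, 39.4 kcal/mol and 36.9 kcal/mol, are 2.5 kcal/mol apart; the sum with the median, 37.1 kcal/mol, is 0.2 kcal/mol off, within the allowance. This step is one of the 253 steps counted.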